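On seeing `O=C([C:5](=[CH2:6])C[C@](C(=O)OCC)(O)C(C)C)OCC.C[N:7](C)[CH2:8]>>[C@@](C[C:5]([CH2:6][CH2:8][N:7](C)C)C(=O)OCC)(O)(C(OCC)=O)C(C)C` the forecaster thought of a polar match between the radical and the alkene.

The step is an attack of a carbon radical at the methylene end of an alkene that bears a carbonyl group.

C6 is the methylene carbon of the double bond, C5 carries an ester group, and C8 is the radical carbon bound to N7. One new bond forms, C6-C8, and the drawn product carries its radical on C5.

What should make the match a good one? The forecaster reasoned that the lone pair on N7 should raise the energy of the singly occupied orbital on C8. It reasoned that the ester group on C5 should lower the acceptor orbital of the alkene and place its largest coefficient on C6. The forecaster expected charge to flow from the amine fragment into the ester side and stabilise the transition state.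

What might stand in the way at C6? The forecaster judged that the tertiary alcohol centre with its isopropyl and ester groups should lie away from the forming bond. It expected that centre to add little cost. It judged that the alkyl substituent on C5 should weaken the acceptor only slightly.

How long should the forming bond be? The forecaster reasoned that the addition should be clearly exothermic because a carbon-carbon sigma bond would replace a pi bond. It expected an early transition state with a long forming bond and little distortion of the alkene.

How high should the barrier be? The forecaster expected a small electronic barrier. It reasoned that the entropy cost of bringing the partners together should be mostly paid beforehand. It thought that contact between the amine and the hydroxyl or ester groups might give the partners some extra stability. It expected the tightening into the transition state to lose soft modes and add some free energy.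

As for the calculation, counting starts at the complex of the two partners, in gas-phase free energy (Grimme's treatment of low modes, 1 atm and 298 K). Structures and energies stem from a neural network potential named OrbMol v2.

How do the bonds look in the reactants? The double bond of the alkene and the bond from N7 to the radical carbon appear with C6-C5 at 1.33 Å at the reactant end and N7-C8 measuring 1.37 Å in the path's first minimum.

How do they look at the saddle point? The computed structure shows C6-C5 measuring 1.35 Å at the transition state and N7-C8 measuring 1.36 Å at the saddle point. The new bond appears with C6-C8 of length 2.44 Å at the saddle. The guess of 2.38 Å for C6-C8 is 0.06 Å shorter than the calculated value.

And in the product? The calculation shows C6-C8 measuring 1.55 Å at the product end of the path, C6-C5 measuring 1.48 Å at the product end and N7-C8 measuring 1.45 Å at the product end of the path.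

How much energy lies between the two sides? This step has a -19.9 kcal/mol reaction energy from the first minimum to the last.

How high is the climb? The addition faces a barrier of 2.9 kcal/mol. The blind forecast of 6.0 kcal/mol for the barrier lies 3.1 kcal/mol over the calculated value. Just one starting conformer and arrangement of the partners was followed. The potential imitates ωB97M-V in def2-TZVPD.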